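The bonds to be made in the step `[CH:5]#[N+:4][NH-:9].C[C:1](C)=[N:7]c1ccco1>>C[C:1]1(C)[NH:9][N:4]=[CH:5][N:7]1c1ccco1` are C5-N7 and N9-C1. As drawn, from left to right, this step is a 1,3-dipolar cycloaddition of a nitrile imine to an imine. In the nitrile imine `[CH:5]#[N+:4][NH-:9]`, C5 is the terminal carbon and carries one hydrogen, N4 is the central atom with the positive formal charge, and N9 is the other terminal atom, with one hydrogen and the negative formal charge. The imine `C[C:1](C)=[N:7]c1ccco1` has two methyl groups on C1 and a furan ring on N7, attached through the ring carbon next to the ring oxygen. The chain of C5, N4 and N9 has two ends, and these have to reach the two atoms of the N7-C1 double bond: C5 bonds to N7, and N9 bonds to C1. No bond has to break outright. C5-N4, drawn triple in the reactant, drops to a double bond. N7-C1 drops to a single bond. The product `C[C:1]1(C)[NH:9][N:4]=[CH:5][N:7]1c1ccco1` holds a five-membered ring and carries no formal charges; the two methyl groups stay on C1, and the furan ring stays on N7, now a ring atom.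

The drawing leaves the energies and the order of events open. What follows is electronic energy at B3LYP-D3(BJ)/def2-SVP in the gas phase, with each barrier counted from the complex of the two partners, wherever nothing else is named. By bond order is meant the Wiberg bond order in the IAO basis. Where does the transition state lie? The transition state is reached at 17% of the stretch of the path in which the bonds change. The atoms to look at there are C5 and N7, then N9 and C1. 17% of the way along the stretch of the path in which the bonds change, the electronic energy at B3LYP-D3(BJ)/def2-SVP in the gas phase lies 11.9 kcal/mol above the complex of the two partners; C5-N7 measures 1.97 Å (bond order 0.38), N9-C1 measures 2.94 Å (0.06). How high is that climb? The climb comes out as a barrier of 11.9 kcal/mol above the complex of the two partners, in electronic energy at B3LYP-D3(BJ)/def2-SVP in the gas phase. The calculation also finds a barrier of 11.1 kcal/mol above the complex of the two partners, in electronic energy at ωB97M-V/def2-TZVP//B3LYP-D3(BJ)/def2-SVP in the gas phase. Which of the two new bonds has come further at that point? At the transition state, C5-N7 is further along than N9-C1. And how far have the two forming bonds come on average? The two forming bonds have made 20% of their change in bond order at the transition state, on average: by that measure (under 40% early, over 60% late) it is early; where it lies on the way, in per cent of the stretch, is another measure.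

Do C5-N7 and N9-C1 change together or one after the other? Along the path N9-C1 lags behind C5-N7. C5-N7 reaches half of its change at 23% of the stretch of the path in which the bonds change, and N9-C1 reaches half of its change at 74% of that stretch. The path runs in two stages through a single transition state, with no minimum between them. C5-N7 and N9-C1 are the bonds to read once more. 100% of the way along the stretch of the path in which the bonds change, the electronic energy at B3LYP-D3(BJ)/def2-SVP in the gas phase lies 36.2 kcal/mol below the complex of the two partners; C5-N7 measures 1.42 Å (bond order 1.03), N9-C1 measures 1.59 Å (0.90). From the point at 100% of that stretch the energy has 12.8 kcal/mol yet to fall to the minimum at the product end of the path. The calculation finds a reaction energy that comes to -49.0 kcal/mol between the minima at the two ends of the path, in electronic energy at B3LYP-D3(BJ)/def2-SVP in the gas phase.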